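In `CS(=O)(=O)[N:3]=[N+:6]=[N-:1].C=[C:2]=[CH2:5]>>C=[C:2]1[N:3](S(C)(=O)=O)[N:6]=[N:1][CH2:5]1`, a methanesulfonyl group sits on N3, at one end of the chain of three nitrogens, and N1 at the other end is bare. C2 is the middle carbon of the allene, with the methylene end C5 on one side and a second methylene on the other. The new bonds N3-C2 and N1-C5 join the two molecules, while N3-N6 and C2-C5 each drop to a single bond. The product `C=[C:2]1[CH2:5][N:1]=[N:6][N:3]1S(C)(=O)=O` has a five-membered ring. C2 keeps a double bond to its outer methylene. The step drawn here, read from left to right, is a 1,3-dipolar cycloaddition of an azide to an alkene.

The forecaster reasoned that the methanesulfonyl group would pull electron density out of the azide and lower its empty orbital. It reasoned that pairing N1 with C5 and N3 with C2 would suit the charge pattern of both molecules. The forecaster expected this activation and this pairing to give a moderate barrier, below that of a plain alkyl azide with an unactivated alkene. It expected a clearly downhill reaction energy from turning two pi bonds into two sigma bonds.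

How high is the saddle point? Here the level is ωB97M-V/def2-TZVP//B3LYP-D3(BJ)/def2-SVP in the gas phase, energies are told in electronic energy and a barrier is measured from the separated molecules, save where something else is named. The calculation gives a 21.1 kcal/mol barrier at ωB97M-V/def2-TZVP//B3LYP-D3(BJ)/def2-SVP in the gas phase, in electronic energy, above the separated molecules. The blind forecast of 17.0 kcal/mol for the barrier in electronic energy above the separated molecules at ωB97M-V/def2-TZVP//B3LYP-D3(BJ)/def2-SVP in the gas phase came out 4.1 kcal/mol too low.

Another starting point is the minimum at the reactant end of the path. That zero yields a 24.5 kcal/mol barrier at ωB97M-V/def2-TZVP//B3LYP-D3(BJ)/def2-SVP in the gas phase, in electronic energy, above the complex of the two partners. Counted from the complex of the two partners the barrier in electronic energy at B3LYP-D3(BJ)/def2-SVP in the gas phase is 6.2 kcal/mol higher than counted from the separated molecules. The depth of the complex is no sharp number here: in a double-zeta basis close partners borrow each other's basis functions, and that lowers both the complex and the transition state by a few kcal/mol against the separated molecules.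

Next comes the method, with the geometries kept. One set of structures, the saddle point and the minima on both sides as optimised at B3LYP-D3(BJ)/def2-SVP, gives a barrier in electronic energy above the separated molecules in the gas phase of 14.3 kcal/mol at B3LYP-D3(BJ)/def2-SVP, 13.1 kcal/mol at B3LYP-D3(BJ)/6-31G(d), 23.6 kcal/mol at M06-2X/def2-TZVP, 14.4 kcal/mol at PBE0-D3(BJ)/def2-SVP and 21.1 kcal/mol at ωB97M-V/def2-TZVP. Against the geometry's own level, going from B3LYP-D3(BJ)/def2-SVP to M06-2X/def2-TZVP//B3LYP-D3(BJ)/def2-SVP, in electronic energy in the gas phase, raises the barrier, counted from the separated molecules, by 9.3 kcal/mol. In the same comparison, going from B3LYP-D3(BJ)/def2-SVP to B3LYP-D3(BJ)/6-31G(d)//B3LYP-D3(BJ)/def2-SVP, in electronic energy in the gas phase, lowers the barrier, counted from the separated molecules, by 1.2 kcal/mol. A third comparison ends the series: going from B3LYP-D3(BJ)/def2-SVP to PBE0-D3(BJ)/def2-SVP//B3LYP-D3(BJ)/def2-SVP, in electronic energy in the gas phase, moves the barrier, counted from the separated molecules, by 0.1 kcal/mol: the two values count as about the same.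

The medium comes last. The barrier, counted from the separated molecules, rises by 1.8 kcal/mol on the way from the gas phase into a conductor-like polarizable continuum model of acetonitrile, at B3LYP-D3(BJ)/def2-SVP, in electronic energy. The barrier, counted from the separated molecules, moves by 0.4 kcal/mol on the way from the gas phase into the SMD (solvation model based on density) continuum model of acetonitrile, at B3LYP-D3(BJ)/def2-SVP, in electronic energy: the two values count as about the same. For the remaining medium, the barrier, counted from the separated molecules, moves by 0.2 kcal/mol on the way from the gas phase into the SMD (solvation model based on density) continuum model of toluene, at B3LYP-D3(BJ)/def2-SVP, in electronic energy: the two values count as about the same.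

Where does the step lead? The path leads to a -33.6 kcal/mol reaction energy at B3LYP-D3(BJ)/def2-SVP in the gas phase, in electronic energy, between the minima at the two ends of the path. It ends with a -36.5 kcal/mol reaction energy at ωB97M-V/def2-TZVP//B3LYP-D3(BJ)/def2-SVP in the gas phase, in electronic energy, between the minima at the two ends of the path. It also shows a -39.9 kcal/mol reaction energy at ωB97M-V/def2-TZVP//B3LYP-D3(BJ)/def2-SVP in the gas phase, in electronic energy, between the separate, relaxed molecules of the two sides. The blind forecast of -33.0 kcal/mol for the reaction energy in electronic energy between the separate, relaxed molecules of the two sides at ωB97M-V/def2-TZVP//B3LYP-D3(BJ)/def2-SVP in the gas phase came out 6.9 kcal/mol too high.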